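In `C[Si](C)(C)[C:5](=[O:10])[CH:9]=[C:6]=[O:3].CO[C:2]#[CH:7]>>CO[c:2]1[o:10][c:5]([Si](C)(C)C)[cH:9][c:6](=[O:3])[cH:7]1` the carbon C5 carries a trimethylsilyl group and the carbonyl oxygen O10, C9 links C5 to the ketene carbon C6, and C6 bears O3. The alkyne partner has a methoxy group on C2 and a hydrogen on C7. The second member replaces this alkyne by `[CH:7]#[C:2]C`, with a methyl group on C2, and keeps the same partner `C[Si](C)(C)[C:5](=[O:10])[CH:9]=[C:6]=[O:3]`. Two bonds form, O10-C2 and C6-C7. The product `CO[c:2]1[cH:7][c:6](=[O:3])[cH:9][c:5]([Si](C)(C)C)[o:10]1` is drawn with a six-membered ring that holds one oxygen. The varied group stands directly on C2, an atom that gains a bond, and one atom away from C7, the other alkyne carbon.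

The forecaster reasoned that C6 would be a very strong electrophile and that C7 reaching toward it would be the main event. The forecaster argued that the barrier would depend on how nucleophilic C7 would be and how well C2 would carry positive charge. The forecaster thought that the oxygen lone pairs of the methoxy group would push electron density onto C7 and stabilise cationic character on C2. The forecaster thought that a methyl group would give only a small push to C7 and nothing like that lone-pair donation. The forecaster expected the methoxy member to have the lower barrier and committed itself to a figure for the gap.

Energies are given in electronic energy at ωB97M-V/def2-TZVP//B3LYP-D3(BJ)/def2-SVP in the gas phase, unless something else is named, and a barrier is counted from the separated molecules. The blind forecast that the methoxy member would have the lower barrier holds: the barrier in electronic energy above the separated molecules at ωB97M-V/def2-TZVP//B3LYP-D3(BJ)/def2-SVP in the gas phase for the methyl member, 19.7 kcal/mol, is higher than that for the methoxy member, 10.4 kcal/mol. For the size of the gap, the blind forecast of 8.0 kcal/mol for the gap by which the methoxy member would lie below the other, both barriers taken in electronic energy above the separated molecules at ωB97M-V/def2-TZVP//B3LYP-D3(BJ)/def2-SVP in the gas phase, came out 1.3 kcal/mol too small, which counts as a hit. From the methoxy member to the methyl member, the barrier in electronic energy above the separated molecules at ωB97M-V/def2-TZVP//B3LYP-D3(BJ)/def2-SVP in the gas phase of the methyl member lies 9.3 kcal/mol above that of the methoxy member.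

The bond to look at now is the one that ends on C2. O10-C2 at the transition state of the methyl member, 2.31 Å, is shorter than that bond at the transition state of the methoxy member, 2.63 Å. Then comes the other forming bond, the one to C7: C6-C7 at the transition state of the methoxy member, 2.12 Å, is longer than that bond at the transition state of the methyl member, 2.05 Å. Bond orders are Wiberg bond orders in the IAO basis, at B3LYP-D3(BJ)/def2-SVP. Both forming bonds can also be followed by that measure: the mean share of their change in bond order that the two forming bonds have made at the transition state of the methyl member, 22%, is larger than that at the transition state of the methoxy member, 15%. Looking inside each member, at the transition state of the methoxy member, O10-C2 is less advanced than C6-C7, and C6-C7 is further along than O10-C2 at the transition state of the methyl member. How evenly the two bonds change is given by the synchronicity: the synchronicity at the transition state of the methoxy member, 0.19, is smaller than that at the transition state of the methyl member, 0.56. Along the path, the transition state is early in both members. The step ends at the ring product, and the reaction energy in electronic energy between the separate, relaxed molecules of the two sides at ωB97M-V/def2-TZVP//B3LYP-D3(BJ)/def2-SVP in the gas phase for the methoxy member, -74.7 kcal/mol, is lower than that for the methyl member, -62.9 kcal/mol. For comparison, the barrier in electronic energy above the separated molecules at B3LYP-D3(BJ)/def2-SVP in the gas phase for the methyl member, 11.8 kcal/mol, is higher than that for the methoxy member, 3.1 kcal/mol.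

How does the O10-C2 distance at the transition state go with the barrier in this pair? In this pair the lower barrier in electronic energy above the separated molecules at ωB97M-V/def2-TZVP//B3LYP-D3(BJ)/def2-SVP in the gas phase goes with the longer O10-C2 distance at the transition state.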